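The forecaster saw the structures, the bonds that change, the level, the medium and the question; it saw no number of the calculation. Here is the reaction it had in front of it: `O=[N+]([O-])/[CH:9]=[CH:8]/[CH:2]=[CH2:5].C[C:6](C)=[CH:4]C=O>>C[C:6]1(C)[CH2:5][CH:2]=[CH:8][C@H:9]([N+](=O)[O-])[C@H:4]1C=O`. As drawn, from left to right, this step is a Diels-Alder reaction. Partner A is `[CH2:5]=[CH:2]/[CH:8]=[CH:9]/[N+](=O)[O-]`, which bears C2, C5, C8 and C9, and partner B is `C[C:6](C)=[CH:4]C=O`, which bears C4 and C6.

Read the labels with me. C5 is the methylene end of partner A, and C9 at the other end bears the nitro group. C6 bears two methyl groups, and C4 bears the formyl group. C5-C6 and C9-C4 form, and the product holds a six-membered ring. C2-C8 rises to a double bond, while C5-C2, C8-C9 and C6-C4 each drop to a single bond.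

What would you make of this pair from the drawing alone? The forecaster reasoned that the nitro group drains partner A and the aldehyde drains partner B. It judged the pairing electronically poor. The two methyl groups on C6 should add a penalty to the approach of C5. Both effects should push the barrier up. The forecaster reasoned, mistakenly, that the nitro group makes C9 the most electrophilic carbon of the diene, whose electrophilic end is in fact the far carbon, C5. It thought of C4 as the relatively electron-rich end of the dienophile. On that reasoning, C9-C4 should be the shorter forming bond, and C5-C6 should be the longer one. The forecaster pictured a central transition state with bond formation roughly midway.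

Now open the calculation. What lies between the two sides? There is a transition state with a single imaginary frequency of 434i cm-1, and the path has a single stage.

What about the distances? Start with C5-C6: the optimised structure has a C5-C6 distance of 2.10 Å at the transition state. The forecast of 2.60 Å for C5-C6 proved 0.50 Å too long. Then comes a C9-C4 distance of 2.40 Å. The forecast of 2.15 Å for C9-C4 proved 0.25 Å too short. For scale, take a C5-C6 distance of 1.54 Å at the product end of the path and a C9-C4 distance of 1.53 Å.

How far have these bonds come? You need one definition here: by bond order is meant the Wiberg bond order in the IAO basis, by charge the IAO charge, at B3LYP-D3(BJ)/def2-SVP. The saddle point has C5-C6 with a bond order of 0.44 at the transition state and C9-C4 with a bond order of 0.28. Put as progress, C5-C6 has made 44% of its change in bond order, and C9-C4 has made 28% of its change in bond order. On average the two forming bonds stand at 36% of their change in bond order, with a synchronicity of 0.78 at the transition state. Within partner A you find C2-C8 with a bond order of 1.40 at the transition state, C5-C2 with a bond order of 1.42 and C8-C9 with a bond order of 1.46. Partner B shows C6-C4 with a bond order of 1.36. C5-C6 makes up 68% of the stretching of the two forming bonds in the imaginary mode, and C9-C4 makes up 32% of the stretching of the two forming bonds in the imaginary mode. At the transition state, C5-C6 is further along than C9-C4. The blind forecast that the transition state would be central does not hold: this is an early transition state.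

Now for the energies, and here is how to read them: unless the sentence names something else, read every energy as electronic energy at ωB97M-V/def2-TZVP on geometries from B3LYP-D3(BJ)/def2-SVP in the gas phase and every barrier as measured from the separated molecules. Over the whole step you have a reaction energy of -44.0 kcal/mol at ωB97M-V/def2-TZVP//B3LYP-D3(BJ)/def2-SVP in the gas phase, in electronic energy, between the separate, relaxed molecules of the two sides.

Which orbital pair is the closer one? The gap from the HOMO of partner A to the LUMO of partner B at B3LYP-D3(BJ)/def2-SVP, 5.8 eV, is larger than the gap from the HOMO of partner B to the LUMO of partner A at B3LYP-D3(BJ)/def2-SVP, 3.9 eV.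

What does it cost to bend each partner into its transition-state shape? The electronic distortion energy of partner A at B3LYP-D3(BJ)/def2-SVP in the gas phase, 21.6 kcal/mol, is larger than that of partner B, 16.4 kcal/mol. Against that cost stands an electronic interaction energy of -22.9 kcal/mol between the two distorted partners at the transition state at B3LYP-D3(BJ)/def2-SVP in the gas phase. The 21.6 kcal/mol of electronic energy to distort partner A, the 16.4 kcal/mol of electronic energy to distort partner B and the electronic interaction energy of -22.9 kcal/mol between them add up to the barrier of 15.1 kcal/mol in electronic energy above the separated molecules at B3LYP-D3(BJ)/def2-SVP in the gas phase.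

How high, then, is the barrier? The calculation gives a 21.2 kcal/mol barrier at ωB97M-V/def2-TZVP//B3LYP-D3(BJ)/def2-SVP in the gas phase, in electronic energy, above the separated molecules. The blind forecast of 25.0 kcal/mol for the barrier in electronic energy above the separated molecules at ωB97M-V/def2-TZVP//B3LYP-D3(BJ)/def2-SVP in the gas phase proved 3.8 kcal/mol too high.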